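Which bonds does this step make and break, and what margin belongs on a further step of its class?

On the left stands `CC/[N:1]=[CH:3]/[CH:6]=[CH:5]\[O:7][C:9](C)=O`. Its N1 bears an ethyl group and is doubly bonded to C3, while O7 bears an acetyl group whose carbon C9 carries a methyl group and a carbonyl oxygen. On the right stands `CC[N:1](/[CH:3]=[CH:6]\[CH:5]=[O:7])[C:9](C)=O`. As drawn, from left to right, this step is a 1,5-shift of an acyl group from oxygen to nitrogen.

The left molecule is an imine and also an enol ester: C3, C6 and C5 form a chain with one hydrogen on each carbon, C6 and C5 share a double bond, and O7 links C5 to C9. The right molecule is an amide with an aldehyde at the end of the same chain: N1 has no hydrogen and carries the ethyl group, C3 and the acetyl group, and C5 ends the chain as the aldehyde carbon. The new bond is N1-C9, and O7-C9 is lost. Along the chain, N1-C3 drops to a single bond, C3-C6 rises to a double bond, C6-C5 drops to a single bond, and C5-O7 rises to a double bond. As drawn, C9 is an ester carbon on the left and an amide carbon on the right, and O7 has two neighbours on the left and one on the right.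

Electronic energies in the gas phase are used throughout; both levels are run on one set of geometries, from B3LYP-D3(BJ)/def2-SVP; a reaction energy is the difference between the reactant and the product, each at its lowest located minimum. This step's reaction energy is -7.8 kcal/mol at B3LYP-D3(BJ)/def2-SVP and -6.7 kcal/mol at B3LYP-D3(BJ)/def2-TZVP: a shift of +1.1 kcal/mol. Within the class, over 156 counted steps, the shift has a median of +1.5 kcal/mol, eight of ten from +0.6 kcal/mol to +2.4 kcal/mol; among those counted, this step lies inside that span. As to a further step of the class, the reaction energy at B3LYP-D3(BJ)/def2-TZVP is estimated as the one at B3LYP-D3(BJ)/def2-SVP plus 1.5 kcal/mol, allowing 0.9 kcal/mol (how far that span reaches from its median); what the margin covers is the shift's spread among the counted steps, not the error of either level. This step by the rule: -7.8 kcal/mol plus 1.5 kcal/mol comes to -6.3 kcal/mol, where B3LYP-D3(BJ)/def2-TZVP gives -6.7 kcal/mol, a gap of 0.4 kcal/mol, inside the margin.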